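Two carbon-carbon bonds have to form between the bromodiene `Br/[CH:1]=[CH:6]/[CH:4]=[CH2:7]` and the bromocyclopentenone `O=C1CC[CH:3]=[C:5]1Br`, and the fork lies in which ends meet. On the ortho paths the new bonds are C7-C3 and C1-C5. On the meta paths the new bonds are C7-C5 and C1-C3. In the diene, C1 carries bromine and C7 is the unsubstituted methylene end. In the enone, C5 carries bromine and sits next to the carbonyl carbon, while C3 carries hydrogen. The ortho pairing therefore joins the two bromine-bearing carbons, and the meta pairing keeps them apart. In every case C7-C4 drops to a single bond, C6-C1 drops to a single bond, the ring alkene between C3 and C5 is reduced likewise, and C4-C6 rises to a double bond. A cyclohexene ring results, fused to the five-membered ketone. Each pairing comes in an endo and an exo form, and the reacting atoms form a ring of six atoms at each transition state. The four products are `O=C1CC[C@H]2CC=C[C@H](Br)[C@@]12Br` for exo ortho, `O=C1CC[C@@H]2CC=C[C@H](Br)[C@]12Br` for endo ortho, `O=C1CC[C@@H]2[C@H](Br)C=CC[C@]12Br` for endo meta and `O=C1CC[C@H]2[C@H](Br)C=CC[C@@]12Br` for exo meta.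

Three questions are open. How far have the new bonds come at each saddle point? Which of the two has come further? How high is each barrier from the common zero?

A convention comes before the bond data: by bond order is meant the Wiberg bond order in the IAO basis, by charge the IAO charge, at B3LYP-D3(BJ)/def2-SVP. For exo ortho, on average the two forming bonds stand at 35% of their change in bond order at the transition state of the exo ortho path, and at the transition state of the exo ortho path, C7-C3 is further along than C1-C5. For endo ortho, on average the two forming bonds stand at 34% of their change in bond order at the transition state of the endo ortho path, and at the transition state of the endo ortho path, C1-C5 is less advanced than C7-C3. For endo meta, on average the two forming bonds stand at 36% of their change in bond order at the transition state of the endo meta path, and at the transition state of the endo meta path, C1-C3 is further along than C7-C5. For exo meta, on average the two forming bonds stand at 36% of their change in bond order at the transition state of the exo meta path. As to the position of the saddle points along the reaction, the transition state is early in all four paths. How evenly do the two new bonds share the change? The four structures line up in rising order of the synchronicity at the transition state: the endo ortho path, 0.51, and the exo ortho path, 0.55, about the same; the endo meta path, 0.77; the exo meta path, 0.83.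

The charges on the four bond-forming carbons give a further view of the two endo members. The computed endo ortho structure has C7 with a charge of -0.25 e at the transition state of the endo ortho path, C1 with a charge of -0.19 e and C5 with a charge of -0.15 e. Its endo meta counterpart has C7 with a charge of -0.24 e at the transition state of the endo meta path, C1 with a charge of -0.18 e and C5 with a charge of -0.14 e.

Now the energies: energies are given in electronic energy at ωB97M-V/def2-TZVP//B3LYP-D3(BJ)/def2-SVP in the gas phase, unless something else is named, and a barrier is counted from the separated molecules. The four paths stand in rising order of the barrier in electronic energy above the separated molecules at ωB97M-V/def2-TZVP//B3LYP-D3(BJ)/def2-SVP in the gas phase: the endo meta path, 19.2 kcal/mol, and the endo ortho path, 19.2 kcal/mol, about the same; the exo meta path, 21.3 kcal/mol, and the exo ortho path, 21.6 kcal/mol, about the same. The calculation finds a range of 2.4 kcal/mol between the lowest and the highest value of the barrier in electronic energy above the separated molecules at ωB97M-V/def2-TZVP//B3LYP-D3(BJ)/def2-SVP in the gas phase in the series. Within the ortho pair, the barrier in electronic energy above the separated molecules at ωB97M-V/def2-TZVP//B3LYP-D3(BJ)/def2-SVP in the gas phase of the exo ortho path lies 2.4 kcal/mol above that of the endo ortho path. Between endo ortho and exo meta, the barrier in electronic energy above the separated molecules at ωB97M-V/def2-TZVP//B3LYP-D3(BJ)/def2-SVP in the gas phase of the exo meta path lies 2.1 kcal/mol above that of the endo ortho path. On the product side, exo ortho shows a reaction energy of -42.7 kcal/mol in electronic energy between the separate, relaxed molecules of the two sides at ωB97M-V/def2-TZVP//B3LYP-D3(BJ)/def2-SVP in the gas phase on the exo ortho path. Endo ortho comes to a reaction energy of -41.7 kcal/mol in electronic energy between the separate, relaxed molecules of the two sides at ωB97M-V/def2-TZVP//B3LYP-D3(BJ)/def2-SVP in the gas phase on the endo ortho path. Endo meta has a reaction energy of -43.7 kcal/mol in electronic energy between the separate, relaxed molecules of the two sides at ωB97M-V/def2-TZVP//B3LYP-D3(BJ)/def2-SVP in the gas phase on the endo meta path. Exo meta has a reaction energy of -45.3 kcal/mol in electronic energy between the separate, relaxed molecules of the two sides at ωB97M-V/def2-TZVP//B3LYP-D3(BJ)/def2-SVP in the gas phase on the exo meta path.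

What remains is the pair of endo paths. For these two, the barrier in electronic energy above the separated molecules at ωB97M-V/def2-TZVP//B3LYP-D3(BJ)/def2-SVP in the gas phase of the endo meta path and that of the endo ortho path lie 0.0 kcal/mol apart, which counts as about the same. As for a verdict, the endo ortho path and the endo meta path lie too close to name a winner.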